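`COC(=O)OC[C@@:1]1([Cl:7])[N:2]=[N:3]1>>COC(=O)OC[C:1][Cl:7].[N:2]#[N:3]`

`CC(C)(C)C[C@@:1]1([Cl:7])[N:2]=[N:3]1>>CC(C)(C)C[C:1][Cl:7].[N:2]#[N:3]`

As drawn, from left to right, either reaction is a loss of dinitrogen from a diazirine to a carbene.

The one difference: what hangs on the methylene carbon bonded to C1. In the methoxycarbonyloxy member that is a methoxycarbonyloxy group, joined to the methylene through an oxygen atom, with a carbonyl carbon and then a methoxy group beyond it. In the tert-butyl member it is a tert-butyl group, joined through its central carbon, which bears three methyl groups. The rest is common to both molecules. Each has a three-membered ring of C1, N2 and N3, with a double bond between N2 and N3. C1 carries four bonds: to N2, to N3, to Cl7 and to the methylene carbon. In both members two bonds break, C1-N2 and C1-N3, and none forms. N2 and N3 leave as dinitrogen, their bond drawn triple there. The other product is the carbene, where C1 keeps Cl7 and the methylene carbon and has two bonds. The changed group is on no reacting atom: it sits on the methylene carbon next to C1, and that methylene carbon has no drawn bond change of its own.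

Either member's barrier starts from the reactant at its lowest located minimum; electronic energy and the gas phase apply to every barrier here; two barriers that lie 1.0 kcal/mol or less apart count as too close to call; each structure is the one optimised at B3LYP-D3(BJ)/def2-SVP, whatever the level of its energy.

The methoxycarbonyloxy member comes to a barrier of 32.0 kcal/mol at B3LYP-D3(BJ)/def2-SVP, the tert-butyl member to one of 35.2 kcal/mol; between the two lies a gap of 3.2 kcal/mol, the methoxycarbonyloxy member being the lower.

The barriers at B3LYP-D3(BJ)/def2-TZVP are 27.1 kcal/mol for the methoxycarbonyloxy member and 29.7 kcal/mol for the tert-butyl member: the two lie 2.6 kcal/mol apart, and the methoxycarbonyloxy member has the lower barrier.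

Set against B3LYP-D3(BJ)/def2-SVP, B3LYP-D3(BJ)/def2-TZVP moves the methoxycarbonyloxy member's barrier by -4.9 kcal/mol and the tert-butyl member's by -5.5 kcal/mol; the gap, the tert-butyl member's barrier less the methoxycarbonyloxy member's, goes from +3.2 kcal/mol to +2.6 kcal/mol: a move of 0.6 kcal/mol.

Over 102 counted pairs, made of 78 reactions of this class, 4.3 kcal/mol is the median size of a barrier's move and 0.3 kcal/mol that of a gap's; eight of ten gaps move by 0.7 kcal/mol or less; counted over the 60 pairs whose gap is called at B3LYP-D3(BJ)/def2-SVP: the same order at B3LYP-D3(BJ)/def2-TZVP in 58, the other order in none, too close to call in 2; this pair is one of those counted.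

If a further pair of this class is in question, take the gap at B3LYP-D3(BJ)/def2-SVP as the estimate of the gap at B3LYP-D3(BJ)/def2-TZVP, usually to within 0.7 kcal/mol; against a gap's 0.3 kcal/mol, a barrier's own median move is 4.3 kcal/mol: twice as much or more; these numbers leave aside how near either level comes to the truth.

Worked on this pair: a move of 0.6 kcal/mol, within the allowance of 0.7 kcal/mol; the pair's order holds: the methoxycarbonyloxy member has the lower barrier at B3LYP-D3(BJ)/def2-SVP and at B3LYP-D3(BJ)/def2-TZVP.

How often such an estimate holds was counted on some computed cases of the class; for further cases it may hold less often.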